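Two substituents frame this case. The azide `C=C[N:8]=[N+:5]=[N-:7]` carries a vinyl group on N8, and N5 stands between N8 and the unsubstituted terminal nitrogen N7. The alkyne `[CH:3]#[C:2]c1ccco1` has a furan ring on C2, joined through the ring carbon beside the oxygen, and a hydrogen on C3. Each end of the azide chain can meet either end of the alkyne, and two orientations arise. Two bonds form on each path, and each product is a five-membered ring of three nitrogens and two carbons.

In the substituted carbon at substituted nitrogen path, `C=C[N:8]=[N+:5]=[N-:7].c1coc([C:2]#[CH:3])c1>>C=C[n:8]1[n:5][n:7][cH:3][c:2]1-c1ccco1`, the new bonds are N8-C2 and N7-C3, and the product is `C=Cn1nncc1-c1ccco1`. That ring holds the vinyl group and the furan ring on neighbouring atoms. In the substituted carbon at terminal nitrogen path, `C=C[N:8]=[N+:5]=[N-:7].c1coc([C:2]#[CH:3])c1>>C=C[n:8]1[n:5][n:7][c:2](-c2ccco2)[cH:3]1`, the new bonds are N8-C3 and N7-C2, and the product is `C=C[n:8]1[cH:3][c:2](-c2ccco2)[n:7][n:5]1`. There C3 keeps its hydrogen beside N8, and the furan ring stands on C2, beside N7.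

The forecaster reasoned that the vinyl group and the furan ring would have to approach one another on the path joining N8 to C2. It reasoned that the furan ring would make the alkyne somewhat electron-rich. It argued that the donating orbital of the alkyne would have its larger lobe on C3. The forecaster mistakenly expected that the accepting orbital of the azide would be concentrated on N8, though in an azide that orbital is larger on the terminal nitrogen, here N7. On that mistaken premise, matching the lobes would pair N8 with C3, and the forecaster judged that both lines of thought would point to that pairing. The forecaster expected that the substituted carbon at terminal nitrogen path would have the lower barrier.

Unless something else is named, barriers are counted from the separated molecules and given in electronic energy, in the gas phase, at ωB97M-V/def2-TZVP//B3LYP-D3(BJ)/def2-SVP. The blind forecast that the substituted carbon at terminal nitrogen path would have the lower barrier does not hold: the barrier in electronic energy above the separated molecules at ωB97M-V/def2-TZVP//B3LYP-D3(BJ)/def2-SVP in the gas phase on the substituted carbon at substituted nitrogen path, 19.6 kcal/mol, and that on the substituted carbon at terminal nitrogen path, 19.3 kcal/mol, are about the same. Stated as a gap, the barrier in electronic energy above the separated molecules at ωB97M-V/def2-TZVP//B3LYP-D3(BJ)/def2-SVP in the gas phase of the substituted carbon at terminal nitrogen path and that of the substituted carbon at substituted nitrogen path lie 0.3 kcal/mol apart, which counts as about the same. The substituted carbon at terminal nitrogen path and the substituted carbon at substituted nitrogen path lie too close to name a winner.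

The two transition states can now be compared bond by bond. The bond orders are of Wiberg's kind, in the IAO basis and the charges are IAO charges, at B3LYP-D3(BJ)/def2-SVP. The transition state is early in both paths. The two paths are about the same in the mean share of their change in bond order that the two forming bonds have made, the charge on N8 and the charge on N7, all at the transition state. What separates the two structures is the balance between their forming bonds, and here the synchronicity at the transition state of the substituted carbon at substituted nitrogen path, 0.90, is smaller than that at the transition state of the substituted carbon at terminal nitrogen path, 0.97. Read bond by bond, N7-C3 and N8-C2 are about equally far along at the transition state of the substituted carbon at substituted nitrogen path, and at the transition state of the substituted carbon at terminal nitrogen path, N8-C3 and N7-C2 are about equally far along.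

The alkyne carbons offer a further contrast. The calculation places -0.02 e on C2 at the transition state of the substituted carbon at substituted nitrogen path and -0.20 e on C3. The same two atoms on the rival path carry -0.06 e on C2 at the transition state of the substituted carbon at terminal nitrogen path and -0.17 e on C3.

Beyond the transition states lie the two ring products, and the reaction energy in electronic energy between the separate, relaxed molecules of the two sides at ωB97M-V/def2-TZVP//B3LYP-D3(BJ)/def2-SVP in the gas phase on the substituted carbon at substituted nitrogen path, -71.1 kcal/mol, is higher than that on the substituted carbon at terminal nitrogen path, -74.3 kcal/mol. The barriers can also be read at the level of the geometries, where the barrier in electronic energy above the separated molecules at B3LYP-D3(BJ)/def2-SVP in the gas phase on the substituted carbon at substituted nitrogen path, 12.8 kcal/mol, and that on the substituted carbon at terminal nitrogen path, 13.3 kcal/mol, are about the same.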